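Look at `C[C:6]([CH:9]=[CH2:4])=[CH2:3].C[C:1](c1ccccc1)=[S:8]>>C[C:6]1=[CH:9][CH2:4][S:8][C@@:1](C)(c2ccccc2)[CH2:3]1` and ask what you have to make: C3-C1 and C4-S8 are the two new bonds. And what has to give way? In the thiocarbonyl compound, C1-S8 drops to a single bond. In the diene, C3-C6 and C9-C4 drop to single bonds, and C6-C9 rises to a double bond.

The step drawn here, read from left to right, is a hetero-Diels-Alder reaction of a diene with a thiocarbonyl compound.

Read the groups off the drawing as well: C1 carries a methyl group and a phenyl group, C6 carries the diene's methyl group, and S8 ends up bonded to both C1 and C4. The calculation locates an exo transition state, in which the reacting atoms form a ring of six atoms. That saddle point and the minima on both sides were optimised at B3LYP-D3(BJ)/def2-SVP, and every other level you meet here is a single point on those structures.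

So what is open? How high is the barrier at the geometry's own level, what is the reaction energy there, and how far do the numbers differ at the other levels?

The setting, unless another is named: electronic energy, B3LYP-D3(BJ)/def2-SVP, the gas phase, with a barrier measured from the separated molecules. For the climb to the saddle point, the calculation finds a barrier that comes to 7.6 kcal/mol in electronic energy above the separated molecules at B3LYP-D3(BJ)/def2-SVP in the gas phase. For the whole step, you have a -35.3 kcal/mol reaction energy in electronic energy between the separate, relaxed molecules of the two sides at B3LYP-D3(BJ)/def2-SVP in the gas phase.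

Now take B3LYP-D3(BJ)/def2-TZVP, with the same name in front of the slash and another basis set behind it. What do you get for the climb? Here you find a barrier that comes to 10.8 kcal/mol in electronic energy above the separated molecules at B3LYP-D3(BJ)/def2-TZVP//B3LYP-D3(BJ)/def2-SVP in the gas phase. From B3LYP-D3(BJ)/def2-SVP to B3LYP-D3(BJ)/def2-TZVP//B3LYP-D3(BJ)/def2-SVP the barrier, counted from the separated molecules, rises by 3.2 kcal/mol; both barriers are in electronic energy in the gas phase. The whole step comes to a -29.9 kcal/mol reaction energy in electronic energy between the separate, relaxed molecules of the two sides at B3LYP-D3(BJ)/def2-TZVP//B3LYP-D3(BJ)/def2-SVP in the gas phase.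

What about a level that differs from the geometry's own in both parts of its name? Take M06-2X/6-31G(d). Its climb comes out as a barrier that comes to 10.5 kcal/mol in electronic energy above the separated molecules at M06-2X/6-31G(d)//B3LYP-D3(BJ)/def2-SVP in the gas phase. From B3LYP-D3(BJ)/def2-SVP to M06-2X/6-31G(d)//B3LYP-D3(BJ)/def2-SVP the barrier, counted from the separated molecules, rises by 2.9 kcal/mol; both barriers are in electronic energy in the gas phase. For the whole step, you read a -40.5 kcal/mol reaction energy in electronic energy between the separate, relaxed molecules of the two sides at M06-2X/6-31G(d)//B3LYP-D3(BJ)/def2-SVP in the gas phase.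

One level remains, ωB97X-D/def2-TZVP, with a new name in front of the slash and the basis set you met a moment ago behind it. How high is the climb now? You get a barrier that comes to 15.2 kcal/mol in electronic energy above the separated molecules at ωB97X-D/def2-TZVP//B3LYP-D3(BJ)/def2-SVP in the gas phase. The whole step stands at a -37.0 kcal/mol reaction energy in electronic energy between the separate, relaxed molecules of the two sides at ωB97X-D/def2-TZVP//B3LYP-D3(BJ)/def2-SVP in the gas phase. From B3LYP-D3(BJ)/def2-SVP to ωB97X-D/def2-TZVP//B3LYP-D3(BJ)/def2-SVP the barrier, counted from the separated molecules, rises by 7.6 kcal/mol; both barriers are in electronic energy in the gas phase.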